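The question is which bonds are made and which are lost in the step `CC(=O)[C:4]#[N+:9][O-:5].CC/[CH:2]=[CH:6]/C=O>>CC[C@H:2]1[O:5][N:9]=[C:4](C(C)=O)[C@@H:6]1C=O`, and what stands at each reacting atom.

Two bonds have to be made, C4-C6 and O5-C2, and no pair of atoms bonded on the left side is left unbonded on the right.

The step drawn here, read from left to right, is a 1,3-dipolar cycloaddition of a nitrile oxide to an alkene.

The left side holds two molecules. In the nitrile oxide, C4 is triple-bonded to N9, N9 carries the formal positive charge, and O5, bonded to N9, carries the formal negative charge. C4 also bears an acetyl group. The alkene is an unsaturated aldehyde with five carbons, its double bond C6-C2 drawn trans. C2 carries an ethyl group and a hydrogen, and C6 carries a formyl group and a hydrogen. C6-C2 drops to a single bond. C4-N9 is drawn triple on the left and double on the right. The right side is one molecule, an isoxazoline with no formal charges. Its five-membered ring is built from C2, O5, N9, C4 and C6: oxygen O5 is bonded to the ethyl-bearing C2, and C4 to the formyl-bearing C6. C2 and C6 are both stereocentres, each with its configuration drawn.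

One set of geometries, optimised at B3LYP-D3(BJ)/def2-SVP, serves both levels; the comparison is of electronic energies in the gas phase; by reaction energy is meant the difference between the separate, relaxed molecules of the two sides.

At B3LYP-D3(BJ)/def2-SVP this step's reaction energy is -45.0 kcal/mol; at B3LYP-D3(BJ)/def2-TZVP it is -39.3 kcal/mol: the reaction energy shifts by +5.7 kcal/mol.

For this class (1,539 counted steps), the median shift is +4.4 kcal/mol and eight of ten fall between +3.3 kcal/mol and +5.6 kcal/mol; among those counted, this step lies over that span.

With a further step of this class in hand, add 4.4 kcal/mol to the value at B3LYP-D3(BJ)/def2-SVP, and the result estimates that step's reaction energy at B3LYP-D3(BJ)/def2-TZVP, usually to within 1.2 kcal/mol, as far as that span reaches from the median; the margin tells how well the one level can stand in for the other in this class, not how accurate either is.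

Worked on this step, -45.0 kcal/mol plus 4.4 kcal/mol makes -40.6 kcal/mol; the value computed at B3LYP-D3(BJ)/def2-TZVP is -39.3 kcal/mol, a gap of 1.3 kcal/mol, outside the margin.

How often such an estimate holds was counted on some computed cases of the class; for further cases it may hold less often.

For steps of this kind the more reliable ωB97M-V/def2-TZVP puts the reaction energy about 12 kcal/mol lower than B3LYP-D3(BJ)/def2-TZVP does, which would make it about -51 kcal/mol for this step.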